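`Cl[C:1](=[CH2:3])[CH:8]=[O:4].CCO[CH:9]=[C:7](C)C`

We look at what hangs on the reacting atoms. A chlorine sits on C1, between the methylene end C3 and the aldehyde carbon C8, which carries O4. On the other partner an ethoxy group sits on C9, and C7 next to it bears two methyl groups. Let us write the whole step on the board: `Cl[C:1](=[CH2:3])[CH:8]=[O:4].CCO[CH:9]=[C:7](C)C>>CCO[C@H:9]1[O:4][CH:8]=[C:1](Cl)[CH2:3][C:7]1(C)C`. The step drawn here, read from left to right, is a hetero-Diels-Alder reaction of a heterodiene with an alkene. Reading the drawing, we see two bonds form, C3-C7 and O4-C9. In the drawn product C1-C8 rises to a double bond, while C3-C1, C8-O4 and C7-C9 each drop to a single bond. In the product we count six atoms in the new ring.

We begin with a blind forecast, made before any number was known. The forecaster reasoned that the push from the ethoxy oxygen would raise the electron density at C7 more than at C9. It concluded that C3-C7 should be the first contact, and that O4-C9 should form mainly beyond the transition state. The forecaster assumed that no intermediate would appear for this neutral pair. It inferred that the path would run through a single transition state in one stage. The forecaster judged that the chlorine would make the aldehyde partner a better acceptor, and that the two methyl groups would add some cost to the barrier. It reasoned that the transition state would be early, since the first bond would be only partly formed and the second would be barely begun.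

Now we take the path as the calculation has it, and we fix its terms: here the level is B3LYP-D3(BJ)/def2-SVP in the gas phase, energies are told in electronic energy and a barrier is measured from the complex of the two partners, save where something else is named. Bond orders are Wiberg bond orders in the IAO basis and charges are IAO charges.

Our eyes go to C3-C7 and O4-C9: once 24% of the stretch of the path in which the bonds change lies behind, the electronic energy at B3LYP-D3(BJ)/def2-SVP in the gas phase has come to 13.4 kcal/mol above the complex of the two partners; C3-C7 measures 2.19 Å (bond order 0.29), O4-C9 measures 2.52 Å (0.09).

Where does the transition state lie? 36% of the stretch of the path in which the bonds change lies before the transition state. The bond orders at that saddle point are the next matter on our board: the blind forecast that the transition state would be early holds: at the transition state the two forming bonds stand, on average, at 35% of their change in bond order; under 40% counts as early and over 60% as late, so it is early; the per cent of the stretch measures something else, the place on the way.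

How high does the path go? The calculation gives a barrier of 20.2 kcal/mol above the complex of the two partners, in electronic energy at ωB97M-V/def2-TZVP//B3LYP-D3(BJ)/def2-SVP in the gas phase. On the path itself we have a barrier of 15.7 kcal/mol above the complex of the two partners, in electronic energy at B3LYP-D3(BJ)/def2-SVP in the gas phase. The blind forecast of 15.0 kcal/mol for the barrier in electronic energy above the complex of the two partners at B3LYP-D3(BJ)/def2-SVP in the gas phase turned out 0.7 kcal/mol too low, which counts as a hit.

And do C3-C7 and O4-C9 change together or one after the other? The blind forecast that C3-C7 would change before O4-C9 along the path holds: along the path C3-C7 changes before O4-C9. We can mark both on the board: C3-C7 is half changed at 35% of the stretch of the path in which the bonds change, and O4-C9 is half changed at 67% of that stretch. The blind forecast that the path would run in one stage holds: the path runs in one stage.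

Then we return to C3-C7 and O4-C9 once more: once 75% of the stretch of the path in which the bonds change lies behind, the electronic energy at B3LYP-D3(BJ)/def2-SVP in the gas phase has come to 1.6 kcal/mol above the complex of the two partners; C3-C7 measures 1.58 Å (bond order 0.92), O4-C9 measures 1.95 Å (0.54).

From the point at 75% of that stretch the energy has 29.8 kcal/mol yet to fall to the minimum at the product end of the path. For the whole step we have a reaction energy that comes to -28.2 kcal/mol between the minima at the two ends of the path, in electronic energy at B3LYP-D3(BJ)/def2-SVP in the gas phase.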